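`[Rh+2:7]<-1<-2<-3<-4([O:5]C(C)=[O:3])(<-[n:6]5c(c6c(C(OC6)(C)C)nc5-c5n[nH]c[cH:1]5)[NH:4]c5c6c(cccc6)[nH]n5)<-[c]5([c-]1([c]4([c]3(C)[c]25C)C)C)C`

A: The organic partner is a pyrimidine held on Rh7 through N6, with a pyrazole on the carbon to one side of N6 and an amino nitrogen carrying H4 and an indazole on the carbon to the other. An oxygen-containing ring with a dimethyl carbon is fused to the far edge of the pyrimidine.

B: Here is the step: `[Rh+2:7]<-1<-2<-3<-4([O:5]C(C)=[O:3])(<-[n:6]5c(c6c(C(OC6)(C)C)nc5-c5n[nH]c[cH:1]5)[NH:4]c5c6c(cccc6)[nH]n5)<-[c]5([c-]1([c]4([c]3(C)[c]25C)C)C)C>>[Rh+2:7]<-1<-2<-3<-45(<-[O:5]=C([OH:3])C)(<-[n:6]6c([NH:4]c7n[nH]c8ccccc78)c7c(nc6-c6[c:1]5c[nH]n6)C(OC7)(C)C)<-[c-]5(C)[c]1(C)[c]4(C)[c]2(C)[c]35C`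

A: The step is a carbon-hydrogen cleavage at rhodium in which a bound carboxylate takes the hydrogen.

B: What else sits on the metal? The ligands on Rh7 at the start include pentamethylcyclopentadienyl and acetate. O5 is the acetate oxygen on Rh7, and O3 is its partner. C1 is the pyrazole carbon carrying H1.

A: OrbMol v2 (a neural network potential) provided both energies and geometries.

B: In the drawing Rh7-C1 and H1-O3 form while C1-H1 breaks. The drawing omits it, but at the start C1 is in contact with Rh7. The start is the form with one arm of the carboxylate free, and the cost of reaching it from the chelate is not counted. The complex is a cation with one charge, computed without a counterion.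

A: A blind forecast came first; it saw the structures, the kind of step and a remark on the starting form, and no number. The forecaster reasoned that the electron-rich ring, N6 and an acetate held through O5 alone left O3 free and aimed at H1, with the pyrazole carbon already in a loose side-on contact, so the costly opening of the chelate and rotation of the ring were already paid and only a modest barrier remained. It pictured the cationic rhodium drawing electron density from the pyrazole while O3 lifted H1 away as a proton, closing a metallacycle with little strain, though the crowded ring and the bulky amino group beside N6 might add some. For the product it weighed the loss of a good anionic oxygen donor, traded for a neutral acid held through its carbonyl oxygen O5, against a strong Rh7-C1 bond and the new acid, and judged the step mildly downhill. It placed the saddle late in metal-carbon contact, with Rh7 and C1 only slightly farther apart than in a finished bond. It also saw C1-H1 substantially stretched, the proton roughly midway to O3 but a little nearer carbon.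

B: What did the calculation find for the bonds in play? Rh7-C1 is 2.58 Å in the starting form, 2.19 Å at the top of the barrier and 2.05 Å in the final form. C1-H1 runs from 1.08 Å in the starting form to 1.34 Å at the top of the barrier.

A: And the hydrogen arriving at O3? At the top of the barrier H1-O3 is 1.30 Å, in the final form 0.99 Å. The angle C1-H1-O3 is 172° at the top of the barrier.

B: What about the amino hydrogen H4 and the metal's other ligands? The contact H4···O5 is 2.0 Å at the top of the barrier, against 1.9 Å in the starting form and 2.3 Å in the final form. Rh7-O5 is 2.08 Å in the starting form, 2.12 Å at the top of the barrier and 2.19 Å in the final form. Rh7-N6 is 2.13 Å at all three points.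

A: How did the forecast of the saddle point fare? The guess of 2.21 Å for Rh7-C1 in the transition state turned out 0.02 Å too long. For C1-H1 at the saddle the guess, 1.34 Å, equals what was computed.

B: Now the energies, and first their footing. OrbMol v2 approximates ωB97M-V/def2-TZVPD, and a small network taught at this level on like steps corrected its electronic energies.

A: Zero-point energy is left out of the electronic energies, and a hydrogen moves in this step.

B: Gas-phase electronic energy is meant, counted from the starting form.

A: The calculation returns an 11.5 kcal/mol barrier.

B: The barrier rests on a single initial conformer.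

A: For the barrier the forecast stood at 9.0 kcal/mol, 2.5 kcal/mol too low.

B: And the end of the step? The second minimum sits 1.3 kcal/mol above the first. The guess for end minus start, -3.0 kcal/mol, was 4.3 kcal/mol too low.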